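Look at the two alkene carbons in this drawing and tell me what you see on each: `[N-:9]=[N+:8]=[O:5].CC[C:1]1=[CH:7]CCCC1>>CC[C@:1]12CCCC[C@H:7]1[N:9]=[N:8][O:5]2`. The step drawn here, read from left to right, is a 1,3-dipolar cycloaddition of nitrous oxide to an alkene. What sits on those carbons? On C1 you find an ethyl group and a ring methylene; on C7 you find a hydrogen and a ring methylene. Both carbons belong to a six-membered ring, and C1-C7 is the double bond of that ring. And the other molecule? It is a chain of three atoms, with a negative formal charge on the terminal nitrogen N9, a positive formal charge on the central nitrogen N8, and the oxygen O5 at the other end. Which bonds change? Two bonds form: O5-C1 joins the oxygen to the carbon with the ethyl group, and N9-C7 joins the terminal nitrogen to the carbon with the hydrogen. C1-C7 drops to a single bond, and so does O5-N8. At the saddle point, the reacting atoms form a ring of five atoms. What do you have in the product? You have a new ring that shares C1-C7 with the six-membered ring, and no formal charges. All barriers rest on electronic energies from B3LYP-D3(BJ)/def2-SVP; as its zero a barrier has the separated molecules; a solvent model enters by single points alone, on the geometries optimised in the gas phase. The barrier of this step is 22.8 kcal/mol in a conductor-like polarizable continuum model of acetonitrile, 21.9 kcal/mol in the SMD (solvation model based on density) continuum model of acetonitrile; the shift with the change of model is -0.9 kcal/mol. Looking at all 284 counted steps of this class, the shifts centre on a median of -1.5 kcal/mol, with eight of ten inside -1.9 kcal/mol to -1.2 kcal/mol; this step is one of the counted; it lies above that span. With a further step of the class in view, the estimate of the barrier in the SMD model of acetonitrile is the value in the conductor-like model of acetonitrile less 1.5 kcal/mol, in most cases within 0.4 kcal/mol, the span's greatest distance from the median; the margin tells how well the one model's barrier can stand in for the other's, nothing on either model's accuracy. Worked through for this step, 22.8 kcal/mol less 1.5 kcal/mol equals 21.3 kcal/mol, and the calculation in the SMD model of acetonitrile has 21.9 kcal/mol; the two lie 0.6 kcal/mol apart, outside the margin; with nothing taken off the gap would be 0.9 kcal/mol.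

How often such an estimate holds was counted on some computed cases of the class; for further cases it may hold less often.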